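I start with what the forecaster could see. It had the two drawn structures, the list of bonds that change, the method and the medium. It had no energy, no distance, no bond order. I put myself in the same seat and look at the drawing.

The step is `C[CH3:2].O[C:6](=[O:8])[C-:5]=[NH2+:4]>>C[CH2:2][C:5](=[C:6](O)[OH:8])[NH2:4]`. To fix the names: partner A is `[NH2+:4]=[C-:5][C:6](=[O:8])O`, which bears N4, C5, C6 and O8, and partner B is `C[CH3:2]`, which bears C2 and H2. I read the changes off the drawing. C2-C5 forms. O8-H2 forms. C2-H2 breaks. The hydrogen H2 leaves C2 and ends on the carbonyl oxygen O8, not on C5. I trace the atoms that take part: C2, H2, O8, C6, C5. That is a ring of five atoms. N4 stands outside it, attached to C5. The product is `C[CH2:2][C:5]([NH2:4])=[C:6](O)[OH:8]`, with the amino group still on C5 and two hydroxyl groups on C6.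

Now the forecaster's reasoning. The forecaster reasoned that the amino group feeds electrons into the empty orbital at C5, so that this carbon should be a poor electrophile. It reasoned that the acid group draws the remaining lone pair into conjugation. To the forecaster the hydrocarbon partner offered only a strong, nonpolar bond to hydrogen, and it thought that nothing there could steady a charge growing at C2 or help a proton on its way to O8. With both sides reluctant, the forecaster expected a large barrier. On the place of the saddle point, the forecaster argued that the step should release energy, which would pull the transition state toward the reactants. It thought that the awkward ring and the inert hydrocarbon would push it back toward the middle. The forecaster pictured a carbon-carbon contact still long but plainly forming, and it pictured the hydrogen roughly midway on its way to oxygen.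

I turn to the calculation, geometry before energy. I look at the carbon-carbon contact. The optimised saddle point has C2-C5 measuring 2.02 Å at the transition state, and the path ends with C2-C5 measuring 1.51 Å at the product end of the path. The blind forecast of 2.15 Å for C2-C5 at the transition state was 0.13 Å too long, which counts as a hit.

Next the hydrogen. On the oxygen side I find O8-H2 measuring 1.36 Å. For this distance, the forecast of 1.30 Å for O8-H2 was 0.06 Å too short, which counts as a hit. On the carbon side the same structure shows C2-H2 measuring 1.30 Å, against C2-H2 measuring 1.10 Å at the reactant end of the path. What moves at the saddle point? The vibration there has a single imaginary frequency of 1317i cm-1. Within it, of the stretching of the three forming and breaking bonds in the imaginary mode, O8-H2 makes up 50%, and of the stretching of the three forming and breaking bonds in the imaginary mode, C2-H2 makes up 48%. By the same count, of the stretching of the three forming and breaking bonds in the imaginary mode, C2-C5 makes up 2%.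

How much electron density crosses between the molecules? One convention before I answer: bond orders are Wiberg bond orders in the IAO basis and charges are IAO charges, at B3LYP-D3(BJ)/def2-SVP. Then: partner B has given up 0.19 e of charge at the transition state. The hydrogen in flight is H2 with a charge of 0.14 e at the reactant end of the path and H2 with a charge of 0.29 e at the transition state.

Now the height. The convention for energies: barriers are counted from the separated molecules; unless something else is named they are given in electronic energy, in the gas phase, at ωB97M-V/def2-TZVP//B3LYP-D3(BJ)/def2-SVP. The climb comes out as a barrier of 44.8 kcal/mol in electronic energy above the separated molecules at ωB97M-V/def2-TZVP//B3LYP-D3(BJ)/def2-SVP in the gas phase. The blind forecast of 40.0 kcal/mol for the barrier in electronic energy above the separated molecules at ωB97M-V/def2-TZVP//B3LYP-D3(BJ)/def2-SVP in the gas phase was 4.8 kcal/mol too low.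

One question is left: where on the way does the saddle point stand? I take the bonds one at a time. C2-C5 has covered 44% of the way to its product bond order at the transition state. O8-H2 has covered 36% of the way to its product bond order. C2-H2 has covered 51% of the way to its product bond order. As a mean, on average the three forming and breaking bonds stand at 44% of their change in bond order. On the position itself, the blind forecast that the transition state would be central holds: the transition state is central.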